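`Fc1ccc([C:5]#[N+:2][O-:3])cc1.FC(F)(F)[C:8]#[CH:6]>>Fc1ccc(-[c:5]2[n:2][o:3][cH:6][c:8]2C(F)(F)F)cc1`

`Fc1ccc([C:5]#[N+:2][O-:3])cc1.COC[C:8]#[CH:6]>>COC[c:8]1[c:5](-c2ccc(F)cc2)[n:2][o:3][cH:6]1`

Read from left to right, both reactions drawn here are of one class: each is a 1,3-dipolar cycloaddition of a nitrile oxide to an alkyne.

Same in both: the nitrile oxide. It has a benzene ring with fluorine opposite the attachment point, and that ring carries C5. C5 is triple-bonded to N2, and N2 is bonded to O3. N2 has the formal positive charge, O3 the formal negative one. The other partner is a terminal alkyne in both cases, with C8 triple-bonded to C6 and a hydrogen on C6.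

Two bonds form in each reaction: C5-C8 and O3-C6. No bond is drawn as breaking outright. C5-N2 drops to a double bond, and C8-C6 drops to a double bond. The new ring runs C5, N2, O3, C6, C8 and back to C5, which makes five ring atoms.

The one group that changes sits on C8. In the trifluoromethyl member, C8 carries a carbon with three fluorines. In the methoxymethyl member, C8 carries a methylene joined to the oxygen of a methoxy group. Either way, the group stands directly on C8. C8 is one end of the new bond C5-C8.

Each product is an isoxazole with no formal charges. C5 bears the fluorophenyl ring, C8 bears the varied group on the neighbouring ring atom, and C6 bears its hydrogen, next to O3.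

The barriers are given in electronic energy, in the gas phase; at 1.0 kcal/mol or less a gap counts as too close to call; no structure is optimised anew for either level: the geometries are those of B3LYP-D3(BJ)/def2-SVP; either member's barrier starts from the separated molecules.

The trifluoromethyl member's barrier stands at 13.3 kcal/mol and the methoxymethyl member's at 18.2 kcal/mol at B3LYP/def2-SVP: the trifluoromethyl member has the lower barrier, by 4.9 kcal/mol.

At B3LYP-D3(BJ)/def2-SVP the calculation gives 6.7 kcal/mol for the trifluoromethyl member and 9.7 kcal/mol for the methoxymethyl member: the two lie 3.0 kcal/mol apart, and the trifluoromethyl member has the lower barrier.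

The trifluoromethyl member's barrier moves by -6.6 kcal/mol from B3LYP/def2-SVP to B3LYP-D3(BJ)/def2-SVP, the methoxymethyl member's by -8.5 kcal/mol; the gap, the methoxymethyl member's barrier less the trifluoromethyl member's, goes from +4.9 kcal/mol to +3.0 kcal/mol: a move of 1.9 kcal/mol.

Across 182 counted pairs of 139 reactions in this class, the sizes of the moves have these medians: 6.2 kcal/mol for a barrier, 0.5 kcal/mol for a gap; for eight of ten gaps the move is 1.0 kcal/mol or less; among the 102 pairs with a called gap at B3LYP/def2-SVP the order is the same at B3LYP-D3(BJ)/def2-SVP for 87, the other way round for none and too close to call for 15; the count takes in this pair too.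

When a further pair of the class is taken up, what the gap is at B3LYP/def2-SVP serves as the estimate at B3LYP-D3(BJ)/def2-SVP, and eight of ten stay within 1.0 kcal/mol of that; the barriers themselves move at least twice as far: 6.2 kcal/mol in the median against 0.5 kcal/mol; these numbers leave aside how near either level comes to the truth.

With 1.9 kcal/mol, the move of this pair's gap lies beyond the allowance of 1.0 kcal/mol; and the order stands: the lower barrier is the trifluoromethyl member's at B3LYP/def2-SVP and at B3LYP-D3(BJ)/def2-SVP.

How often such an estimate holds was counted on some computed cases of the class; for further cases it may hold less often.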